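`O=[c:5]1[o:4][c:3](-c2ccccc2Cl)[n:9][s:1]1`

A: One group changes between the two rings, the group on C3. `O=[c:5]1[o:4][c:3](-c2ccccc2Cl)[n:9][s:1]1` carries 2-chlorophenyl and `O=c1oc(-c2ccco2)ns1` carries 2-furyl; every other atom of the starting ring is the same in both.

B: What are the two groups, as drawn?

A: The 2-chlorophenyl group is a six-membered carbon ring with a chlorine on the ring atom beside the point of attachment. The 2-furyl group is a five-membered ring with its oxygen beside the point of attachment.

B: And how does C3 stand to the reacting atoms?

A: C3 is one of them. In both reactions C3-O4 breaks and S1-C5 breaks. C5 and O4 leave as carbon dioxide, and C3, N9 and S1 stay behind as a chain, with the varied group still on C3. The change therefore sits directly on an atom at a breaking bond.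

B: Then two questions are open. How far does the swap move the barrier? And does C3-O4, at the varied group, stand differently from S1-C5, which does not touch C3?

A: Energies come into it now: barriers are counted from the reactant at its lowest located minimum; unless something else is named they are given in electronic energy, in the gas phase, at ωB97M-V/def2-TZVP//B3LYP-D3(BJ)/def2-SVP. In the calculation, from the 2-chlorophenyl member to the 2-furyl member the barrier in electronic energy above the reactant at its lowest located minimum at ωB97M-V/def2-TZVP//B3LYP-D3(BJ)/def2-SVP in the gas phase goes up by 5.0 kcal/mol, from 38.3 kcal/mol to 43.3 kcal/mol.

B: Now the transition states. Start with C3-O4, then set S1-C5 beside it, in the 2-chlorophenyl member.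

A: The bond orders are of Wiberg's kind, in the IAO basis, at B3LYP-D3(BJ)/def2-SVP. In the optimised structure, C3-O4 is further along than S1-C5 at the transition state of the 2-chlorophenyl member.

B: And the 2-furyl member?

A: At the transition state of the 2-furyl member, S1-C5 is less advanced than C3-O4.

B: How far has each bond come, member against member, and how evenly do they change?

A: The two members are about the same in the mean share of their change in bond order that the two breaking bonds have made, the share of its change in bond order that C3-O4 has made, the share of its change in bond order that S1-C5 has made and the synchronicity, all at the transition state.

B: Where on the path do the two saddle points stand?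

A: The transition state is late in both members.

B: And where does the step end, with carbon dioxide and the chain apart from each other?

A: At that end of the path, the reaction energy in electronic energy between the separate, relaxed molecules of the two sides at ωB97M-V/def2-TZVP//B3LYP-D3(BJ)/def2-SVP in the gas phase for the 2-chlorophenyl member, 17.9 kcal/mol, is lower than that for the 2-furyl member, 21.8 kcal/mol.

B: One last look: what of the barrier at the geometry's own level?

A: For the two structures, the barrier in electronic energy above the reactant at its lowest located minimum at B3LYP-D3(BJ)/def2-SVP in the gas phase for the 2-chlorophenyl member, 31.0 kcal/mol, is lower than that for the 2-furyl member, 35.1 kcal/mol.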